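`C1CC1[N+:1](=[CH2:7])[O-:2].N#CC[N:6]=[CH2:5]`

What bonds does the step between these two molecules make, and where does that step stand in its class? On the left side, a cyclopropyl group sits on N1 of the nitrone `C1CC1[N+:1](=[CH2:7])[O-:2]`, and N1 also carries O2 and the methylene end C7. A cyanomethyl group sits on N6 of the imine `N#CC[N:6]=[CH2:5]`, whose other end is the methylene carbon C5. The right side is `N#CC[N:6]1[O:2][N:1](C2CC2)[CH2:7][CH2:5]1`.

As drawn, from left to right, this step is a 1,3-dipolar cycloaddition of a nitrone to an imine. This way round is one of two ways in which these two partners could add; calculation alone does not settle which way such partners take in an experiment.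

In the nitrone as drawn, N1 carries the formal positive charge and O2 the formal negative charge, with N1 doubly bonded to C7 and singly bonded to O2. In the imine, N6 is doubly bonded to C5. C7 and C5 each bear two hydrogens and no other substituent. The oxygen of the nitrone bonds to the nitrogen of the imine: O2-N6 is a new bond. The two methylene ends bond to each other: C7-C5 is a new bond. C7-N1 drops to a single bond, and C5-N6 drops to a single bond. No bond breaks outright as drawn. The product is a neutral molecule, and its ring of five atoms runs N6, O2, N1, C7, C5. Both formal charges are absent from it as drawn.

Both levels are run on one set of geometries, from B3LYP-D3(BJ)/def2-SVP; reaction energies are differences between the separate, relaxed molecules of the two sides; electronic energies in the gas phase are used throughout. This step's reaction energy reads -0.6 kcal/mol at B3LYP-D3(BJ)/def2-SVP and 5.6 kcal/mol at B3LYP-D3(BJ)/def2-TZVP: a shift of +6.2 kcal/mol; so the reaction energy changes sign with the level. In this class, with 73 steps counted, the median shift is +7.7 kcal/mol, with eight of ten between +6.9 kcal/mol and +9.6 kcal/mol; this step is not among those counted; it lies under that span. Given a further step of the class, the reaction energy at B3LYP-D3(BJ)/def2-TZVP is estimated as the one at B3LYP-D3(BJ)/def2-SVP plus 7.7 kcal/mol, allowing 1.9 kcal/mol (how far the span above reaches from its median); such a margin covers the move from one level to the other and says nothing of the error left at the second. On this step: -0.6 kcal/mol plus 7.7 kcal/mol gives 7.1 kcal/mol; the value computed at B3LYP-D3(BJ)/def2-TZVP is 5.6 kcal/mol, 1.5 kcal/mol away, inside the margin; a step beyond the span's end nearer the median can still lie inside the margin, which is the span's longer side. B3LYP-D3(BJ)/def2-TZVP puts this step's reaction energy too high: on the same geometries ωB97M-V/def2-TZVP gives -3.2 kcal/mol. Whether the step is uphill or downhill therefore depends on the level.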